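How far apart do two calculations on the same geometries put the barrier of this step, and how much room should I leave on the next step of its kind?

Begin with the groups that sit on and next to the reacting atoms in the reaction as drawn: `O=C(C(F)(F)F)[C:12]1=C[CH:9]=[CH:1][CH2:3][CH2:4]1.O=C1OC(=O)[CH:10]=[CH:6]1>>O=C(C(F)(F)F)[c:12]1c[cH:9][cH:1][cH:3][cH:4]1.O=C1OC(=O)[CH2:10][CH2:6]1`. The step drawn here, read from left to right, is a transfer of two hydrogens from a dihydroarene to an alkene, drawn as one step.

One molecule is a six-membered carbon ring with two double bonds: C12 to its unlabelled ring neighbour, and C9-C1. That unlabelled carbon joins C12 to C9. C12 carries a trifluoroacetyl group, a ketone carbonyl that bears a trifluoromethyl group. The carbons that give up hydrogen are C3 and C4, two neighbouring methylene carbons. C3 holds H3 and is bonded to C1. C4 holds H4 and is bonded to C12, so the trifluoroacetyl group stands on a direct neighbour of C4. Each of these two carbons also holds another hydrogen, which stays in place.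

The other molecule is maleic anhydride, a five-membered ring of four carbons and one oxygen. Its double bond is C6-C10, and each of these carbons bears one hydrogen and one carbonyl group of the anhydride.

Two bonds break, H3-C3 and C4-H4, and two form, H3-C6 and H4-C10. H3 passes from C3 to C6, and H4 passes from C4 to C10. C6-C10 drops to a single bond. In the carbon ring, C3-C4, C3-C1 and C4-C12 gain double-bond character, and C9-C1 becomes a bond of the new benzene ring. The products are the ketone `O=C([c:12]1c[cH:9][cH:1][cH:3][cH:4]1)C(F)(F)F`, whose benzene ring carries the trifluoroacetyl group on C12, and succinic anhydride `O=C1[CH2:6][CH2:10]C(=O)O1`, in which C6 and C10 are methylene carbons bearing H3 and H4.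

Gas phase, electronic energies, barriers from the separated molecules; the geometries come from B3LYP-D3(BJ)/def2-SVP. From B3LYP-D3(BJ)/def2-SVP to B3LYP-D3(BJ)/def2-TZVP this step's barrier goes from 20.3 kcal/mol to 24.4 kcal/mol: by +4.1 kcal/mol. That move has a median of +4.1 kcal/mol in its class (32 steps computed alike) and runs from +3.4 kcal/mol to +4.9 kcal/mol in eight of ten: this step lies inside that span. The barrier at B3LYP-D3(BJ)/def2-SVP with the class's median added came within 0.8 kcal/mol of the barrier at B3LYP-D3(BJ)/def2-TZVP in eight of ten or more of these steps: allow for as much on a next step of the class. For this step too the sum came within the allowance: 24.4 kcal/mol, 0.0 kcal/mol from its barrier at B3LYP-D3(BJ)/def2-TZVP; with nothing added the two barriers lie 4.1 kcal/mol apart; this step is itself among the 32 steps counted. This step's barrier is better taken from ωB97M-V/def2-TZVP, which on the same geometries gives 31.5 kcal/mol.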